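The opening thought goes to what the drawing shows: `O=[C:5]([N:3]=[N+:7]=[N-:4])[c:8]1cccc(C2CCCC2)c1>>[N:4]#[N:7].O=[C:5]=[N:3][c:8]1cccc(C2CCCC2)c1`. As drawn, from left to right, this step is a Curtius rearrangement. On the left, C5 carries the carbonyl oxygen, the aryl carbon C8 and the azide nitrogen N3, and the chain runs on from N3 through N7 to N4. A cyclopentyl ring stands on the aryl ring, meta to C8. On the right, N7 and N4 stand apart as dinitrogen, and N3 is bonded to both C5 and C8. As drawn, C8-N3 forms, C8-C5 and N3-N7 break, C5-N3 rises to a double bond, and N7-N4 rises to a triple bond.

The forecaster pictured the aryl group moving from C5 to N3 as N3-N7 stretched. It expected the aryl ring to be an excellent migrating group because its pi system could bridge C5 and N3. The forecaster thought that this bridge would spread the electron deficiency developing at N3 over the ring. The forecaster judged that the meta cyclopentyl group would be a weak alkyl donor with little influence on the ipso carbon. The barrier should then differ only marginally from that of a plain phenyl compound. The forecaster argued that the barrier would be set mainly by how far N3-N7 would have to stretch before aryl migration could assist it. It expected N3-N7 to be strongly stretched at the transition state without being cleaved. C8-N3 should still be long at that point. The forecaster concluded that the transition state would be central because bond loss and bond formation should both be partial and neither should dominate.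

The optimised saddle point has a single imaginary frequency of 573i cm-1. Along the azide chain the calculation places N3-N7 at 1.24 Å at the reactant end of the path and N3-N7 at 1.77 Å at the transition state. For this distance, the forecast of 1.68 Å for N3-N7 is 0.09 Å shorter than the calculated value and counts as a hit. At the new bond to the aryl carbon the geometry shows C8-N3 at 2.12 Å. The forecast of 1.95 Å for C8-N3 is 0.17 Å shorter than the calculated value. The product side of the same bond has C8-N3 at 1.39 Å at the product end of the path. The bond that the aryl carbon gives up runs from C8-C5 at 1.48 Å at the reactant end of the path to C8-C5 at 1.56 Å at the transition state.

Distances give one view of the saddle point; for a second view, by bond order is meant the Wiberg bond order in the IAO basis, by charge the IAO charge, at B3LYP-D3(BJ)/def2-SVP. Among the bonds that break, the bond order of N3-N7 at the transition state, 0.51, is smaller than that of C8-C5, 0.81. The new bond appears as C8-N3 with a bond order of 0.18 at the transition state, next to C5-N3 with a bond order of 1.41 and N7-N4 with a bond order of 2.85. In terms of progress, C8-N3 stands at 16% of its change in bond order, C8-C5 stands at 21% of its change in bond order and N3-N7 stands at 65% of its change in bond order. On average the three forming and breaking bonds stand at 34% of their change in bond order. The blind forecast that the transition state would be central does not hold: the transition state is early.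

Set beside the other two bonds, at the transition state, N3-N7 is further along than C8-N3 and at the transition state, N3-N7 is further along than C8-C5. Along the path N3-N7 changes before C8-N3, and along the path N3-N7 changes before C8-C5. Along the path the bonds change in one stage. Within the motion across the saddle point, N3-N7 makes up 70% of the stretching of the three forming and breaking bonds in the imaginary mode, C8-N3 makes up 28% of the stretching of the three forming and breaking bonds in the imaginary mode and C8-C5 makes up 2% of the stretching of the three forming and breaking bonds in the imaginary mode. On the departing nitrogen the calculation places N7 with a charge of 0.36 e at the reactant end of the path and N7 with a charge of 0.15 e at the transition state.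

The energies remain. Barriers are counted from the reactant at its lowest located minimum; unless something else is named they are given in electronic energy, in the gas phase, at ωB97M-V/def2-TZVP//B3LYP-D3(BJ)/def2-SVP. The overall balance of the step is a reaction energy in electronic energy between the separate, relaxed molecules of the two sides at ωB97M-V/def2-TZVP//B3LYP-D3(BJ)/def2-SVP in the gas phase that comes to -52.9 kcal/mol. The way to the saddle point leads over a 31.7 kcal/mol barrier in electronic energy above the reactant at its lowest located minimum at ωB97M-V/def2-TZVP//B3LYP-D3(BJ)/def2-SVP in the gas phase. The blind forecast of 28.0 kcal/mol for the barrier in electronic energy above the reactant at its lowest located minimum at ωB97M-V/def2-TZVP//B3LYP-D3(BJ)/def2-SVP in the gas phase lies 3.7 kcal/mol under the calculated value.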